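`C/[CH:9]=[N+:2](/C)[O-:3].C[C:6]([N+](=O)[O-])=[CH2:8]`

The ring of atoms in which the bonds change takes in C9, N2 and O3 of the first molecule and C6 and C8 of the second, as the labels of the reaction show: `C/[CH:9]=[N+:2](/C)[O-:3].C[C:6]([N+](=O)[O-])=[CH2:8]>>C[C@@H:9]1[N:2](C)[O:3][C@@:6](C)([N+](=O)[O-])[CH2:8]1`. As drawn, from left to right, this step is a 1,3-dipolar cycloaddition of a nitrone to an alkene. The nitrone holds its three atoms of this ring in a row: C9 is doubly bonded to N2, and N2 is singly bonded to O3. N2 bears the formal positive charge and O3 the formal negative charge. C9 carries a methyl group and one hydrogen, N2 carries a methyl group, and O3 carries no further group. The alkene contributes the double bond C8-C6. C8 is a methylene end with two hydrogens. C6 carries a methyl group and a nitro group, attached through the nitro nitrogen, and it has no hydrogen. The nitro group has formal charges of its own, and these are drawn alike on both sides of the arrow.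

Two bonds form between the molecules. C9-C8 forms, joining the carbon of the nitrone to the methylene end of the alkene. O3-C6 forms, joining the oxygen of the nitrone to the carbon that bears the methyl and nitro groups. C9-N2 drops to a single bond, and C8-C6 drops to a single bond. At the saddle point the reacting atoms form a ring of five atoms, and its shape is endo.

The product, `C[C@H:9]1[CH2:8][C@:6](C)([N+](=O)[O-])[O:3][N:2]1C`, is drawn with no formal charge on N2 or O3. Its ring runs from C9 to N2, on to O3, C6 and C8, and back to C9. N2 keeps its methyl group, C9 keeps its methyl group and hydrogen, and C6 keeps its methyl and nitro groups. C8 is now a methylene group between C9 and C6. The product is drawn with a defined configuration at C9 and at C6, the two ring carbons that bear a methyl group.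

At B3LYP-D3(BJ)/def2-SVP in the gas phase: electronic energies, counted from the complex of the two partners; a bond's progress is the share made of its change in Wiberg bond order between the path's two ends. The barrier comes to 12.1 kcal/mol, the reaction energy to -21.1 kcal/mol. The saddle point in numbers: C9-C8 2.06 Å (bond order 0.47) and O3-C6 2.23 Å (bond order 0.25). There the two forming bonds have come 36% of their way on the mean; in its class, 415 steps computed alike, the median is 39% and eight of ten lie between 30% and 42%: this step lies inside that span. Cut in two at their median reaction energy, -20.9 kcal/mol, these steps part so: the more downhill half has its saddle points at a median of 37%, the other half at 41%: in this class the bonds have come less far at the saddle points of the more downhill steps; this step is of the more downhill half. The 87 classes computed alike, cut in three by their median reaction energies: in the most downhill third (-107.9 kcal/mol to -31.5 kcal/mol) the classes' saddle points lie at a median of 27%, in the middle third at 39%, in the third at the uphill end (-9.5 kcal/mol to +39.7 kcal/mol) at 51%; this step's class, at -20.9 kcal/mol, is of the middle third; for related steps textbooks know this direction, the more downhill the earlier the saddle point, as the Hammond postulate. On a next step of this step's class allow for 9 points to either side of the class's median: eight of ten or more of its steps lie within that; less far the more downhill that next step is.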